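Begin at the reactant end of the path, before any bond has started to change. The reaction, with its reacting atoms labelled, is `O=[C:8]1[CH2:4][CH:7]=[C:9](C2CC2)[C@H:2](c2ccccc2)[O:5]1>>O=[C:8]=[O:5].c1ccc(/[CH:2]=[C:9](\C2CC2)[CH:7]=[CH2:4])cc1`. On the left stands one molecule, `O=[C:8]1[CH2:4][CH:7]=[C:9](C2CC2)[C@H:2](c2ccccc2)[O:5]1`. What is it? It is a six-membered ring of five carbons and one oxygen. Walk round it with me: C8 is the carbonyl carbon, with its exocyclic oxygen; C4 is a methylene carbon; C7 and C9 share the one carbon-carbon double bond of the ring; C2 is a saturated carbon joined to O5; and O5 closes the ring back to C8. On the right stand two molecules: carbon dioxide, `O=C=O`, and the diene `C=C/C(=C/c1ccccc1)C1CC1`. The step drawn here, read from left to right, is a retro-hetero-Diels-Alder loss of carbon dioxide from a 3,6-dihydro-2-pyranone to a diene.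

What happens to the ring? Two of its bonds break: C4-C8 and C2-O5. These two breaks open the ring at two places, so C8 and O5 leave as one fragment, still bonded to each other and taking the exocyclic oxygen along. The other four ring atoms, C4, C7, C9 and C2, stay joined as a chain. And the bonds that survive? C4-C7 rises to a double bond, and C9-C2 rises to a double bond, while C7-C9 drops to a single bond. O5-C8 rises to a double bond, and that completes carbon dioxide. Does any bond form between atoms that start apart? No: all four of these changes of order sit on pairs already bonded in the ring.

Now, what does this step carry at its reacting atoms? C2 bears a phenyl group and one hydrogen, and it is the stereocentre of the ring as drawn. Next to it, C9 bears a cyclopropyl group. C7 bears one hydrogen, and C4 bears two. Read along the diene from one end and you meet the same groups: C2 with its phenyl group and one hydrogen, C9 with its cyclopropyl group, C7 with one hydrogen, and C4 as a terminal methylene.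

At B3LYP-D3(BJ)/def2-SVP in the gas phase: electronic energies, counted from the minimum at the reactant end of the path; a bond's progress is the share made of its change in Wiberg bond order between the path's two ends. The step has a barrier of 34.2 kcal/mol and a reaction energy of -2.4 kcal/mol. At the saddle point C4-C8 measures 1.73 Å (bond order 0.65) and C2-O5 measures 2.25 Å (bond order 0.23). At the saddle point the two breaking bonds have come 53% of their way on the mean; its class, 409 steps computed alike, has a median of 53%, with eight of ten from 50% to 56%: this step lies inside that span. Up to a reaction energy of -0.4 kcal/mol, their median, these steps make up the half with the lower reaction energies, with saddle points at a median of 53%; the other half at 54%: within a point of each other: in this class the two halves do not part; this step is of the half with the lower reaction energies. Beside two other classes computed alike, from the most downhill on, each with its median reaction energy and the median of how far the bonds have come at its saddle points: a 1,3-dipolar cycloaddition of a nitrile sulfide to an alkene, 410 steps: -33.6 kcal/mol, 27%; a loss of carbon dioxide from a beta-lactone ([2+2] cycloreversion to an alkene), 142 steps: -14.7 kcal/mol, 59%; this step's class, 409 steps: -0.4 kcal/mol, 53%. Of every 100 steps of this step's class 0 have the bond in C4-C8's place further along at the saddle point, 100 the one in C2-O5's place, and in 0 the two are level or no call can be made; in this step C2-O5 is the further along. Eight of ten or more of the steps of this step's class keep within 3 points of its median; allow for as much on a next step of the class. This step's barrier is better taken from ωB97M-V/def2-TZVP, which on the same geometries gives 41.5 kcal/mol. At ωB97M-V/def2-TZVP the median reaction energy for the 1,3-dipolar cycloaddition of a nitrile sulfide to an alkene would be about -44 kcal/mol in place of -33.6 kcal/mol.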